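Which bonds change in the step `C[N:4]1[C:6](=[O:10])[C:8](=[O:5])[CH:1]=[C:2]1F>>C/[N:4]=[C:2](\F)[CH:1]=[C:8]=[O:5].[C-:6]#[O+:10]`, and what molecules stand on each side?

N4-C6 and C6-C8 have to break, and both of them are bonds of C6, the ring carbonyl carbon attached to nitrogen.

As drawn, from left to right, this step is a loss of carbon monoxide from a pyrrole-2,3-dione to an imidoylketene.

The reactant side is a single molecule, a five-membered ring of one nitrogen and four carbons, with two neighbouring carbonyl groups and one double bond between ring carbons. N4 carries a methyl group, C2 carries fluorine and C1 carries hydrogen. The product side is two molecules. C6 and O10 make up the carbon monoxide, and C6-O10 rises to a triple bond. No new bond joins two atoms that are unbonded in the reactant. The imidoylketene is an open chain running from N4 through C2 and C1 to C8 and O5. Along this chain, N4-C2 rises to a double bond, C1-C2 drops to a single bond and C8-C1 rises to a double bond. C8, a ring carbonyl carbon in the reactant, ends as the carbon with double bonds to both C1 and O5.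

Both reaction energies are taken between the separate, relaxed molecules of the two sides, the reactant side's energy being taken off the product side's; the class is one in which one molecule becomes two; the level is B3LYP-D3(BJ)/def2-SVP in the gas phase, for geometries and harmonic frequencies too.

This step has an electronic reaction energy of 31.0 kcal/mol; with zero-point energy it stands at 26.2 kcal/mol: a correction of -4.8 kcal/mol.

Every vibration keeps some energy even at absolute zero, its zero-point energy; where one molecule splits, some of its vibrations turn into translation and rotation of the two parts, which takes from the product side's zero-point energy.

Over 8,144 computed steps of every class in which one molecule becomes two (up to 24 non-hydrogen atoms), the corrections centre on a median of -3.8 kcal/mol, with four in five between -5.0 kcal/mol and -2.4 kcal/mol; for a step whose class is not counted, that gives: electronic reaction energy less 3.8 kcal/mol, margin 1.4 kcal/mol.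

-4.8 kcal/mol is the median correction of 226 counted steps of this one class; four in five of them lie from -5.1 kcal/mol to -4.6 kcal/mol; this step's own correction lies inside that range.

On a further step of the class the estimate of the reaction energy with zero-point energy is its electronic reaction energy less 4.8 kcal/mol, give or take 0.3 kcal/mol, that range's farthest reach from its median; it is the correction's spread that the margin measures: how accurate the reaction energy is at this level is another matter.

Here the rule by the count of molecules yields 27.2 kcal/mol and the calculation 26.2 kcal/mol: a gap of 1.0 kcal/mol, inside that rule's margin of 1.4 kcal/mol.

With the class's median, 31.0 kcal/mol less 4.8 kcal/mol, the estimate for this step, 26.2 kcal/mol, meets the computed value to the tenth; on this step the class's rule is the closer of the two. With the geometries unchanged, a better level, ωB97M-V/def2-TZVP, gives this step an electronic reaction energy of +21.2 kcal/mol.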